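The bonds change in a ring of five reacting atoms at the transition state of `C=C[C:3]#[N+:2][O-:7].C/[CH:1]=[CH:6]/C=O>>C=C[C:3]1=[N:2][O:7][C@@H:1](C)[C@@H:6]1C=O`. Three of the five belong to the nitrile oxide `C=C[C:3]#[N+:2][O-:7]`: C3 is triple-bonded to N2, and N2 is single-bonded to O7, with a formal plus on N2 and a formal minus on O7. The vinyl group hangs on C3. The other two belong to `C/[CH:1]=[CH:6]/C=O`: C1 is the alkene carbon carrying the methyl group and C6 is the alkene carbon carrying the aldehyde group, and the two substituents are drawn trans across the double bond between them.

Now the bookkeeping. The three-atom unit has two ends, C3 and O7, and the alkene offers two carbons, so each end picks up one partner. As drawn, C3 goes to C6 and O7 goes to C1. Note the direction: the oxygen end lands on the methyl-bearing carbon and the carbon end on the aldehyde-bearing carbon. C3-C6 forms and O7-C1 forms in the same step. Two bonds form, and none breaks. On the old bonds, C3-N2 drops to a double bond and C6-C1 drops to a single bond. The formal charges on N2 and O7 are gone in the product `C=CC1=NO[C@@H](C)[C@@H]1C=O`.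

That product holds a five-membered ring of C3, N2, O7, C1 and C6, with one oxygen, one nitrogen and three carbons; its one ring double bond lies between C3 and N2. C1 and C6 each keep one hydrogen and are drawn as stereocentres. The vinyl double bond and the aldehyde carbonyl stand on both sides of the arrow, and the vinyl group on C3, the methyl group on C1 and the aldehyde group on C6 ride along as spectators.

Energies are electronic, at B3LYP-D3(BJ)/def2-SVP; the barrier is counted from the complex of the two partners; each number in a solvent rests on single points at the gas-phase geometries and is set against the gas phase; 0.5 kcal/mol or less counts as about the same. The saddle point here is the one in which the aldehyde carbonyl is s-trans to the reacting C6-C1 double bond, and it has C3, N2, O7, C1 and C6 in its ring of five. For this step the calculation gives a barrier of 15.3 kcal/mol in the gas phase. The conductor-like model leaves the barrier unchanged to the tenth of a kcal/mol in acetonitrile and leaves it unchanged to the tenth of a kcal/mol in toluene: both count as about the same as in the gas phase. SMD raises the barrier by 0.1 kcal/mol in acetonitrile and raises it by 0.5 kcal/mol in toluene: both count as about the same as in the gas phase. The conductor-like model and SMD lie within 0.5 kcal/mol of each other in the barrier, for each solvent. Charges are IAO charges. The labelled atoms are C3, N2 and O7 of the nitrile oxide and the two alkene carbons C1 and C6; at them C3-C6 and O7-C1 are the new bonds, C3-N2 drops to a double bond and C6-C1 drops to a single bond. At the transition state the labelled atoms bear about as much charge, signs aside, as at the reactant end of the path. In every 100 steps computed alike whose labelled atoms bear about as much charge, signs aside, at the transition state, acetonitrile in the conductor-like model lowers the barrier in 51, raises it in 16 and leaves it about the same in 33: this step belongs to the 33 with about the same barrier; in SMD acetonitrile leaves this step's barrier about the same.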